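In the azide `COC(=O)[N:7]=[N+:1]=[N-:6]`, a methyl ester group sits on N7, N1 stands in the middle of the chain with the formal positive charge, and the end nitrogen N6 carries the formal negative charge and no group. In the alkyne `Clc1cccc([C:4]#[CH:8])c1`, C4 bears an aryl ring with a chlorine in the meta position, and C8 bears a hydrogen.

What has to change between the two molecules? The step as drawn is `COC(=O)[N:7]=[N+:1]=[N-:6].Clc1cccc([C:4]#[CH:8])c1>>COC(=O)[n:7]1[n:1][n:6][cH:8][c:4]1-c1cccc(Cl)c1`.

The step drawn here, read from left to right, is a 1,3-dipolar cycloaddition of an azide to an alkyne.

The two new bonds are N7-C4 and N6-C8. The drawn product holds a five-membered ring of three nitrogens and two carbons. The ester group remains on N7 and the aryl ring remains on C4. These two groups stand on neighbouring ring atoms.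

What could one expect from these structures alone? The carbonyl beside N7 should pull electron density from the azide and make the addition somewhat easier than with a plain alkyl azide. The forecaster thought that the meta chlorine would tune the reactivity only slightly. The forecaster reasoned that the adjacent ester and aryl groups would raise the barrier slightly. The forecaster argued that trading two pi bonds for two sigma bonds and gaining the triazole ring would release energy.

How high is the climb? The level is ωB97M-V/def2-TZVP//B3LYP-D3(BJ)/def2-SVP in the gas phase, the energies are given in electronic energy and a barrier is counted from the separated molecules, unless something else is named. The calculation arrives at a 21.1 kcal/mol barrier at ωB97M-V/def2-TZVP//B3LYP-D3(BJ)/def2-SVP in the gas phase, in electronic energy, above the separated molecules. The blind forecast of 18.0 kcal/mol for the barrier in electronic energy above the separated molecules at ωB97M-V/def2-TZVP//B3LYP-D3(BJ)/def2-SVP in the gas phase was 3.1 kcal/mol too low.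

Does that number depend on the level of theory? On the geometries optimised at B3LYP-D3(BJ)/def2-SVP, the saddle point's and those of the minima on both sides, the barrier in electronic energy above the separated molecules in the gas phase comes to 12.9 kcal/mol at B3LYP-D3(BJ)/def2-SVP, 19.4 kcal/mol at B3LYP/6-31G(d), 21.3 kcal/mol at M06-2X/6-311+G(d,p), 20.3 kcal/mol at ωB97X-D/6-311+G(d,p) and 21.1 kcal/mol at ωB97M-V/def2-TZVP.

How far does each single level stand from the one that made the geometries? With B3LYP-D3(BJ)/def2-SVP as the reference, B3LYP/6-31G(d)//B3LYP-D3(BJ)/def2-SVP gives a barrier, counted from the separated molecules, that is 6.5 kcal/mol higher, in electronic energy in the gas phase. Next, with B3LYP-D3(BJ)/def2-SVP as the reference, M06-2X/6-311+G(d,p)//B3LYP-D3(BJ)/def2-SVP gives a barrier, counted from the separated molecules, that is 8.4 kcal/mol higher, in electronic energy in the gas phase. Then, with B3LYP-D3(BJ)/def2-SVP as the reference, ωB97X-D/6-311+G(d,p)//B3LYP-D3(BJ)/def2-SVP gives a barrier, counted from the separated molecules, that is 7.4 kcal/mol higher, in electronic energy in the gas phase.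

What does a surrounding continuum do to the barrier? The barrier, counted from the separated molecules, rises by 2.0 kcal/mol on the way from the gas phase into a conductor-like polarizable continuum model of acetonitrile, at B3LYP-D3(BJ)/def2-SVP, in electronic energy. Alongside that, the barrier, counted from the separated molecules, rises by 1.2 kcal/mol on the way from the gas phase into a conductor-like polarizable continuum model of toluene, at B3LYP-D3(BJ)/def2-SVP, in electronic energy. In the remaining case, the barrier, counted from the separated molecules, moves by 0.2 kcal/mol on the way from the gas phase into the SMD (solvation model based on density) continuum model of toluene, at B3LYP-D3(BJ)/def2-SVP, in electronic energy: the two values count as about the same.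

Where does the step lead? The path ends with a reaction energy of -56.0 kcal/mol at ωB97M-V/def2-TZVP//B3LYP-D3(BJ)/def2-SVP in the gas phase, in electronic energy, between the minima at the two ends of the path. The geometry's own level gives a reaction energy of -54.4 kcal/mol at B3LYP-D3(BJ)/def2-SVP in the gas phase, in electronic energy, between the minima at the two ends of the path. The two sides show a reaction energy of -63.1 kcal/mol at ωB97M-V/def2-TZVP//B3LYP-D3(BJ)/def2-SVP in the gas phase, in electronic energy, between the separate, relaxed molecules of the two sides. The blind forecast of -55.0 kcal/mol for the reaction energy in electronic energy between the separate, relaxed molecules of the two sides at ωB97M-V/def2-TZVP//B3LYP-D3(BJ)/def2-SVP in the gas phase was 8.1 kcal/mol too high.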